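Look at the left side of `C[C@H:2]1[CH:4]=[CH:3][CH2:9][N:5]=[N:6]1>>C/[CH:2]=[CH:4]/[CH:3]=[CH2:9].[N:5]#[N:6]`: a methyl group sits on C2, and C2 is bonded straight to N6 of the nitrogen-nitrogen double bond. N5, the other nitrogen, is bonded to C9, a plain methylene carrying two hydrogens and no group at all. The six ring atoms run C2, C4, C3, C9, N5, N6 and back to C2, with the carbon-carbon double bond between C4 and C3. So each nitrogen has one carbon neighbour in the ring, and each of those carbons sits next to the alkene. C2 also holds one hydrogen and is drawn as a stereocentre.

The right side of the arrow shows two molecules, the diene `[CH2:9]=[CH:3]/[CH:4]=[CH:2]/C` and dinitrogen, `[N:5]#[N:6]`. To get there, two bonds must break: C2-N6 breaks and C9-N5 breaks. That frees the nitrogen pair, and N5-N6 rises to a triple bond. On the carbon side the bonding shifts along the chain: C2-C4 rises to a double bond, C3-C9 rises to a double bond, and C4-C3 drops to a single bond. The four carbons C2, C4, C3 and C9 become the diene, with the methyl group still on C2. C2 stops being a stereocentre, and the double bond at C2 is drawn trans. The methylene C9 becomes the bare end of the diene. The two bonds that break differ as drawn: C2-N6 lies at the carbon with the methyl group, C9-N5 at the methylene. Read from right to left, the same arrow joins the two end carbons of the diene to the two nitrogens of dinitrogen. For a chemist holding this ring, the plain question is what it costs to lose the nitrogen.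

Energies are electronic, at B3LYP-D3(BJ)/def2-SVP; the barrier is counted from the minimum at the reactant end of the path; each number in a solvent rests on single points at the gas-phase geometries and is set against the gas phase; 0.5 kcal/mol or less counts as about the same. The calculation gives this ring opening a barrier of 8.4 kcal/mol in the gas phase. The conductor-like model raises the barrier by 1.9 kcal/mol in acetonitrile and raises it by 1.0 kcal/mol in toluene. SMD raises the barrier by 2.5 kcal/mol in acetonitrile and raises it by 1.3 kcal/mol in toluene. Between the conductor-like model and SMD the barrier differs most for acetonitrile: by 0.6 kcal/mol, SMD's being the higher. Charges are IAO charges. The labelled atoms are the six ring atoms of the reactant, C2, C4, C3, C9, N5 and N6, and the bonds that change at them are C2-N6 and C9-N5, which break, C2-C4 and C3-C9, which rise to double bonds, N5-N6, which rises to a triple bond, and C4-C3, which drops to a single bond. Signs aside, the labelled atoms bear about as much charge at the transition state as at the reactant end of the path. Take 100 steps computed alike whose labelled atoms bear about as much charge, signs aside, at the transition state: acetonitrile in the conductor-like model lowers the barrier in 48 of them, leaves it about the same in 35 and raises it in 17; this step is among the 17 with the higher barrier; in SMD acetonitrile raises this step's barrier.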